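`CC(=O)C[CH2:8][C:7](=[O:2])[N-:6][N+:3](C)(C)C`

Let me look at the groups around the reacting atoms. C7 is an acyl carbon: it carries O2, the chain methylene C8 and the nitrogen N6. N6 bears a formal minus charge and is bonded to N3. N3 bears a formal plus charge and carries three methyl groups. Along the chain, past C8 and one more methylene, sits a ketone group, and I note that it stays untouched in the drawing.

Here is the step as drawn: `CC(=O)C[CH2:8][C:7](=[O:2])[N-:6][N+:3](C)(C)C>>CC(=O)C[CH2:8][N:6]=[C:7]=[O:2].C[N:3](C)C`.

The step drawn here, read from left to right, is a Curtius-type rearrangement of an N-acyl aminimide, the carbon group passing from the acyl carbon to nitrogen as the tertiary amine leaves.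

I go through the bonds one at a time. C8-C7 breaks. N6-N3 breaks. C8-N6 forms. C7-N6 rises to a double bond. Both charges stand on the left side, and both products are neutral.

The saddle point and the minima on both sides were optimised at B3LYP-D3(BJ)/def2-SVP. Every other level here is a single point on those geometries. How high is the barrier at each level? How large is the reaction energy at each? And what is the shift from the geometry's own level?

Unless something else is named, an energy here is an electronic energy at B3LYP-D3(BJ)/def2-SVP in the gas phase and a barrier is counted from the reactant at its lowest located minimum. I start with the level of the geometry itself. The calculation gives a barrier of 36.1 kcal/mol in electronic energy above the reactant at its lowest located minimum at B3LYP-D3(BJ)/def2-SVP in the gas phase. Now I keep the basis set and change the functional, and I get a barrier of 41.7 kcal/mol in electronic energy above the reactant at its lowest located minimum at ωB97X-D/def2-SVP//B3LYP-D3(BJ)/def2-SVP in the gas phase. Next I take that functional with another basis set. On the same geometries I find a barrier of 38.6 kcal/mol in electronic energy above the reactant at its lowest located minimum at ωB97X-D/6-311+G(d,p)//B3LYP-D3(BJ)/def2-SVP in the gas phase. Then comes another functional on that basis set, with a barrier of 40.2 kcal/mol in electronic energy above the reactant at its lowest located minimum at M06-2X/6-311+G(d,p)//B3LYP-D3(BJ)/def2-SVP in the gas phase.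

Now the two ends of the step, in the same order of levels. I begin with a -15.7 kcal/mol reaction energy in electronic energy between the separate, relaxed molecules of the two sides at B3LYP-D3(BJ)/def2-SVP in the gas phase. The second entry is a -15.2 kcal/mol reaction energy in electronic energy between the separate, relaxed molecules of the two sides at ωB97X-D/def2-SVP//B3LYP-D3(BJ)/def2-SVP in the gas phase. The third is a -14.8 kcal/mol reaction energy in electronic energy between the separate, relaxed molecules of the two sides at ωB97X-D/6-311+G(d,p)//B3LYP-D3(BJ)/def2-SVP in the gas phase. The fourth is a -12.4 kcal/mol reaction energy in electronic energy between the separate, relaxed molecules of the two sides at M06-2X/6-311+G(d,p)//B3LYP-D3(BJ)/def2-SVP in the gas phase.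

Back to the saddle point, for the shifts, in that order again. In electronic energy in the gas phase, the change from B3LYP-D3(BJ)/def2-SVP to ωB97X-D/def2-SVP//B3LYP-D3(BJ)/def2-SVP raises the barrier, counted from the reactant at its lowest located minimum, by 5.6 kcal/mol. For the second single point, in electronic energy in the gas phase, the change from B3LYP-D3(BJ)/def2-SVP to ωB97X-D/6-311+G(d,p)//B3LYP-D3(BJ)/def2-SVP raises the barrier, counted from the reactant at its lowest located minimum, by 2.5 kcal/mol. For the third, in electronic energy in the gas phase, the change from B3LYP-D3(BJ)/def2-SVP to M06-2X/6-311+G(d,p)//B3LYP-D3(BJ)/def2-SVP raises the barrier, counted from the reactant at its lowest located minimum, by 4.1 kcal/mol.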